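My eye goes to one drawing: `CC(N[C@@H]1[C@H](CC(=C[C@H]1[N:7](CCC[CH2:8][Br:1])CCCc1ccccc1)C(O)=O)N)=O>>OC(C1C[C@@H]([C@H]([C@@H](C=1)[N+:7]1([CH2:8]CCC1)CCCc1ccccc1)NC(=O)C)N)=O.[Br-:1]`. The forecaster thought of charge before anything else: the neutral reactant would become a cation paired with a bromide anion, and in the gas phase that separation should be the main factor.

The drawing shows a cyclisation in which an amine displaces bromide from its own chain.

I read the drawing. N7 carries a four-carbon chain. That chain bears Br1 on C8. N7-C8 forms. C8-Br1 breaks. The new ring has five atoms.

Now the forecaster's weighing. Three things should lower the cost. Closing this ring should be cheap in entropy, since few rotors would freeze and no second molecule would have to join. The forecaster judged N7 a fairly strong donor. The leaving bromide might also find help from the amide hydrogen or the amino group on the ring. Two things should raise the cost. The forecaster thought N7 would be hemmed in by its ring carbon and its phenylpropyl chain. The short tether should also keep N7, C8 and Br1 from lining up. The forecaster weighed these and concluded with one figure for the free energy barrier.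

Then the lengths. The forecaster argued that the transition state would need considerable ionic character. C8-Br1 should therefore be stretched strongly. N7-C8 should be formed in large part and should stay longer than its final value.

I commit to those guesses and turn to the calculation.

Both geometries and energies are those of OrbMol v2, a neural network potential. The zero is the minimum on the reactant side, in gas-phase free energy (1 atm, 298 K, low modes treated after Grimme).

How high is the barrier? The step needs a barrier of 29.2 kcal/mol. The blind guess of 23.0 kcal/mol for the barrier turned out 6.2 kcal/mol too low. I note a 10.1 kcal/mol reaction energy, between the path's two minima, with the products together as an ion pair. The path began from one starting conformer.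

Now the bonds. GFN2-xTB yielded the bond orders, of Wiberg's kind. The saddle point has N7-C8 with a bond order of 0.32 in the transition state and C8-Br1 with a bond order of 0.56.

Next, the bond that breaks. The reactant shows C8-Br1 at 1.95 Å at the reactant end. The computed saddle point shows a C8-Br1 separation of 2.48 Å at the saddle point. The guess of 2.52 Å for C8-Br1 was 0.04 Å too long.

Next, the bond that forms. The product has N7-C8 at 1.52 Å at the end of the path. The saddle point has an N7-C8 separation of 2.05 Å at the saddle point. The guess of 2.10 Å for N7-C8 lay 0.05 Å too long. The potential was trained to match ωB97M-V in def2-TZVPD. The uphill reaction energy belongs to the gas phase. A polar solvent stabilises the ammonium and bromide ions, and there such a ring closure runs downhill.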